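`O=[C:5]=[C:3](F)F.CC[C:8]#[C:1]C(C)(C)C`

Two bonds have to be made here, C3-C1 and C5-C8, and you can read them straight off the reaction as drawn: `O=[C:5]=[C:3](F)F.CC[C:8]#[C:1]C(C)(C)C>>CC[C:8]1=[C:1](C(C)(C)C)[C:3](F)(F)[C:5]1=O`. Take the atoms one at a time. C5 is the ketene carbon that carries the oxygen, and C3 is its neighbour with the two fluorines. C8 is the alkyne carbon with the ethyl group, and C1 is the alkyne carbon with the tert-butyl group. So C3 joins C1, C5 joins C8, and these four atoms close a ring. Does anything have to break outright? No: C3-C5 drops to a single bond, and C8-C1 goes from a triple bond to a double bond. As drawn, from left to right, this step is a [2+2] cycloaddition of a ketene with an alkyne to a cyclobutenone. The drawn product holds a four-membered ring, with the oxygen and both fluorines still on their carbons.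

So what is open? How high is the barrier to this step? Is there one number for it, or several? And where does the step lead?

Throughout, energies are given in electronic energy at ωB97M-V/def2-TZVP//B3LYP-D3(BJ)/def2-SVP in the gas phase and a barrier is counted from the complex of the two partners, unless something else is named. For this step the calculation gives a 5.3 kcal/mol barrier at ωB97M-V/def2-TZVP//B3LYP-D3(BJ)/def2-SVP in the gas phase, in electronic energy, above the complex of the two partners.

Is that the barrier, then? It is one number for one saddle point, and you can ask for others. What do other levels say on the same geometries? The barrier in electronic energy above the complex of the two partners in the gas phase, always with the saddle point and the minima on both sides as optimised at B3LYP-D3(BJ)/def2-SVP, comes to 4.0 kcal/mol at B3LYP-D3(BJ)/def2-SVP, 4.7 kcal/mol at ωB97X-D/6-311+G(d,p), 5.5 kcal/mol at ωB97X-D/def2-TZVP and 5.3 kcal/mol at ωB97M-V/def2-TZVP.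

Take two of those entries in turn. What does each do to the barrier? Set against B3LYP-D3(BJ)/def2-SVP, ωB97X-D/6-311+G(d,p)//B3LYP-D3(BJ)/def2-SVP moves the barrier, counted from the complex of the two partners, by 0.7 kcal/mol: the two values count as about the same; both barriers are in electronic energy in the gas phase. Set against B3LYP-D3(BJ)/def2-SVP, ωB97X-D/def2-TZVP//B3LYP-D3(BJ)/def2-SVP raises the barrier, counted from the complex of the two partners, by 1.5 kcal/mol; both barriers are in electronic energy in the gas phase.

That covers the climb. What about the far end of the path, where the ring has closed? You have two figures for it. The path shows a -69.7 kcal/mol reaction energy at B3LYP-D3(BJ)/def2-SVP in the gas phase, in electronic energy, between the minima at the two ends of the path. The ring closure comes with a -71.3 kcal/mol reaction energy at ωB97M-V/def2-TZVP//B3LYP-D3(BJ)/def2-SVP in the gas phase, in electronic energy, between the minima at the two ends of the path.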